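`[H]/N=[C:9](/C)[C:1](C)=[C:5](N)[NH2:7]`

Two amino groups sit on C5 of the reactant, one of them through its nitrogen N7, and C5 is joined by a double bond to C1, which bears a methyl group and the imine carbon C9; C9 in turn bears a methyl group and an imine nitrogen with one hydrogen. As drawn, the step reads `[H]/N=[C:9](/C)[C:1](C)=[C:5](N)[NH2:7]>>C[C:1]#[C:5]N.[H]/N=[C:9](/C)[NH2:7]`. What changes in this step is this: a carbon-nitrogen bond forms, a carbon-carbon bond breaks, a carbon-nitrogen bond breaks and a carbon-carbon double bond becomes a triple bond; the class of this step holds steps that start from one molecule, taken from a public data set and computed anew, that share one pattern of such changes with it. For the class it counts which bonds change and which of them share an atom, nothing else in the molecule; no member has more than 10 non-hydrogen atoms. One reactant molecule gives two product molecules. The C5-N7 and C1-C9 bonds break, and the C9-N7 bond forms. At the saddle point the reacting atoms C9, C1, C5 and N7 form a ring of four atoms. New in the first product, `C[C:1]#[C:5]N`, is the triple bond between C1 and C5: C1 now bears a methyl group beside that triple bond, and C5 bears the second amino group. New in the other product, `[H]/N=[C:9](/C)[NH2:7]`, is the link between the imine carbon and the amino nitrogen: C9 now bears its methyl group, its imine nitrogen and N7 as an amino group. The geometries come from B3LYP-D3(BJ)/def2-SVP; the barriers, electronic energies in the gas phase, count from the minimum at the reactant end of the path. The barrier of this step: 85.0 kcal/mol at B3LYP/def2-SVP; 85.1 kcal/mol at B3LYP-D3(BJ)/def2-SVP; the move, +0.1 kcal/mol. Over 56 steps of the class, computed alike, that change has a median of -0.1 kcal/mol; its middle eight tenths run from -1.1 kcal/mol to +0.5 kcal/mol: this step lies inside that span. A small median move, -0.1 kcal/mol: the allowance is what to mind; take the barrier at B3LYP/def2-SVP of a next step computed alike and add the median of its class; the barrier at B3LYP-D3(BJ)/def2-SVP should lie within 1.0 kcal/mol of that: eight of ten or more of the counted steps lay inside. Taken as it is, this step's barrier at B3LYP/def2-SVP misses the one at B3LYP-D3(BJ)/def2-SVP by 0.1 kcal/mol; with the median added the sum reads 84.9 kcal/mol and misses by 0.2 kcal/mol: within the allowance; here the barrier at B3LYP/def2-SVP taken as it is lies nearer than the sum. The 56 steps counted include this step.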